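`C[Si](C)(C)O[C@H:7]1[C:4](C)=[C:8](C)[C:2]1=O`

C7 bears a trimethylsiloxy group and one hydrogen, and it is bonded to the carbonyl carbon C2 and to the alkene carbon C4. C4 and C8 each carry a methyl group, and C8 is bonded to C2. The labelled reactant is `C[Si](C)(C)O[C@H:7]1[C:4](C)=[C:8](C)[C:2]1=O`. Its ring has four atoms. The second path starts from `C[Si](C)(C)O[C@@H:7]1[C:4](C)=[C:8](C)[C:2]1=O`, drawn with the same groups on the same atoms. The two drawings are mirror images, and either enantiomer can take either path.

The C2-C7 bond breaks. C2-C8 rises to a double bond and C4-C7 rises to a double bond, while C8-C4 drops to a single bond. The open chain carries a ketene unit at one end and the siloxy-bearing alkene carbon at the other. Both paths change these same bonds, each in one reaction step. They part in the geometry of the alkene at C4-C7. The Z-alkene path ends at `CC(=C=O)/C(C)=C\O[Si](C)(C)C`, and the E-alkene path ends at `CC(=C=O)/C(C)=C/O[Si](C)(C)C`.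

From the structures the forecaster pictured a conrotatory ring opening. The siloxy group on C7 would turn outward on the E-alkene path and inward on the Z-alkene path. The forecaster reasoned that an oxygen lone pair turning outward would overlap with an antibonding component of the breaking bond and stabilise the transition state. The forecaster argued that inward rotation would force that lone pair into a repulsive interaction with the filled orbital of the breaking bond. The forecaster mistakenly thought that inward rotation would also press the large siloxy group against the methyl on C4, though it is outward rotation that brings the group beside that methyl. The forecaster expected that the E-alkene path would have the lower barrier, and it judged that both effects would push the gap the same way.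

Energies are given in electronic energy at ωB97M-V/def2-TZVP//B3LYP-D3(BJ)/def2-SVP in the gas phase, unless something else is named, and a barrier is counted from the reactant at its lowest located minimum. On the order of the two barriers, the blind forecast that the E-alkene path would have the lower barrier holds: the barrier in electronic energy above the reactant at its lowest located minimum at ωB97M-V/def2-TZVP//B3LYP-D3(BJ)/def2-SVP in the gas phase on the E-alkene path, 27.5 kcal/mol, is lower than that on the Z-alkene path, 40.4 kcal/mol. The blind forecast of 6.0 kcal/mol for the gap by which the E-alkene path would lie below the other, both barriers taken in electronic energy above the reactant at its lowest located minimum at ωB97M-V/def2-TZVP//B3LYP-D3(BJ)/def2-SVP in the gas phase, came out 6.9 kcal/mol too small. Side by side, the E-alkene path is favoured over the Z-alkene path, of the paths computed, and the barrier in electronic energy above the reactant at its lowest located minimum at ωB97M-V/def2-TZVP//B3LYP-D3(BJ)/def2-SVP in the gas phase of the E-alkene path lies 12.9 kcal/mol below that of the Z-alkene path.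

How far has the ring bond come at each saddle point? Bond orders are Wiberg bond orders in the IAO basis, at B3LYP-D3(BJ)/def2-SVP. For the breaking bond, the share of its change in bond order that C2-C7 has made at the Z-alkene transition state, 59%, and that at the E-alkene transition state, 58%, are about the same. As to the place of the saddle point along each path, the transition state is central in both paths.

Where do the two open chains lie relative to the reactant? In the calculation, the reaction energy in electronic energy between the separate, relaxed molecules of the two sides at ωB97M-V/def2-TZVP//B3LYP-D3(BJ)/def2-SVP in the gas phase on the Z-alkene path, 3.9 kcal/mol, is lower than that on the E-alkene path, 5.1 kcal/mol. A second pair of barriers stands beside the first: the barrier in electronic energy above the reactant at its lowest located minimum at B3LYP-D3(BJ)/def2-SVP in the gas phase on the Z-alkene path, 36.9 kcal/mol, is higher than that on the E-alkene path, 24.1 kcal/mol.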